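`C[S@@+]([O-])c1ccc(-c2[nH][c:7](-[c:1]3ccc(F)cc3)[c:3](-[c:8]3[cH:5]cnc4ccc[cH:2][c:6]43)[cH:9]2)cc1`

I start with the quinoline, which swings on its bond to the pyrrole, C8-C3. Here is the whole molecule.

`C[S@@+]([O-])c1ccc(-c2[nH][c:7](-[c:1]3ccc(F)cc3)[c:3](-[c:8]3[cH:5]cnc4ccc[cH:2][c:6]43)[cH:9]2)cc1`

What happens here is a rotation around the bond linking two aromatic rings, through the flat form. I read the neighbours first. Around C8-C3, C7 bears an aryl ring, C9 bears a hydrogen, C6 belongs to a fused ring and C5 bears a hydrogen. The coordinates and energies were computed with OrbMol v2, which is a neural network potential. I follow one crossing. At the top C6 faces C9 and C5 faces C7. A second flat form, C6 beside C7, was left out.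

The forecaster saw the quinoline joined through a ring carbon with two very unequal sides: the peri hydrogen H2 of the fused benzo ring on one, and the ordinary ortho hydrogen H5 on the other. It judged this crossing the kinder of the two, since it paired H2 with the lone H9 and sent H5 towards the aryl-bearing side, whereas the alternative pressed H2 into the fluorophenyl ring. Even so, it foresaw two sore spots: H2 against H9, eased a little by the splayed outer angles of the five-membered ring, and H5 against C1. It expected the fluorophenyl ring to twist towards perpendicular and bend away, the C8-C3 bond to stretch and the quinoline to bend, all of which would soften the barrier, while regained conjugation gave little back. It therefore placed the barrier a little above that of a simple phenylnaphthalene. It pictured the quinoline well twisted at the start, balancing the repulsions on both sides against residual conjugation. It left the remote sulfinyl aryl group out of the reckoning.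

Now I open the calculation. The potential mimics ωB97M-V with def2-TZVPD. I take the energies first. Values are gas-phase electronic energy, counted from the starting minimum. The path climbs over a barrier of 10.6 kcal/mol. The path was traced from a single starting conformer. The guess of 10.5 kcal/mol for the barrier lay 0.1 kcal/mol too low. The end minus the start is 0.4 kcal/mol, too little to call one the lower.

Next I check the contacts. Where C6 passes C9, the nearest approach is H2···H9 at 1.71 Å. Where C5 passes C7, H5···C1 closes to 2.25 Å at the top. Then I look at the framework. The angle C6-C8-C3 reads 126° at the top, against 122° at the outset and 122° at the finish. C8-C3 passes from 1.47 Å at the outset to 1.49 Å at the top and to 1.48 Å at the finish. C7-C1 turns as well on the way. Last, I read the torsions. The torsion angle C6-C8-C3-C7 measures 177° at the top. At the top the twist about C8-C3 comes to 2°; it is about 55° at the outset and about 55° at the finish. For the twist at the start the forecast was 62°, about 7° too wide.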